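Notes on this one. In `CC[C:5](/[CH:2]=[N:4]/c1ccoc1)=[N+:8]=[N-:7]>>CC[c:5]1[cH:2][n:4](-c2ccoc2)[n:7][n:8]1` the one bond to make is N4-N7, and the drawing has none to break. The atoms N4 and N7 sit at the two ends of an open chain. The step drawn here, read from left to right, is a ring closure of an alpha-diazoimine to a 1,2,3-triazole.

Left side, atom by atom. C5 carries the ethyl group and is drawn double to N8, and N8 is drawn double to N7: that is the diazo unit, with its plus charge on N8 and its minus charge on N7. C5 is also joined to C2 by a single bond. C2 bears one hydrogen and is drawn double to N4, and N4 carries the furan ring. So the run N7, N8, C5, C2, N4 has five atoms, and joining its ends means that N4-N7 forms.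

Right side. The product holds a five-membered ring of three nitrogens and two carbons. In that ring N4 bears the furan ring, C5 bears the ethyl group and C2 bears its hydrogen, while N7 and N8 carry no substituent. The two formal charges of the diazo unit are gone. N4-C2, C2-C5 and N8-N7 are there on both sides, as bonds of the new ring.

Conventions for these notes. The bond orders are of Wiberg's kind, in the IAO basis. The setting, unless another is named: electronic energy, B3LYP-D3(BJ)/def2-SVP, the gas phase, with a barrier measured from the minimum at the reactant end of the path.

Things to settle along the path: the height of the barrier, the place of the transition state, and how far N4-N7 has come at each point.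

The atoms to watch are N4 and N7. At 25% of the stretch of the path in which the bonds change, the electronic energy at B3LYP-D3(BJ)/def2-SVP in the gas phase is 7.4 kcal/mol above the minimum at the reactant end of the path, with N4-N7 at 2.34 Å (bond order 0.26).

Where does the transition state lie? The transition state comes at 32% of the stretch of the path in which the bonds change.

How high is it? The calculation puts the climb at a 7.5 kcal/mol barrier at B3LYP-D3(BJ)/def2-SVP in the gas phase, in electronic energy, above the minimum at the reactant end of the path. Right beside it stands a 9.4 kcal/mol barrier at ωB97M-V/def2-TZVP//B3LYP-D3(BJ)/def2-SVP in the gas phase, in electronic energy, above the minimum at the reactant end of the path. The path runs in one stage.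

Early or late? Early or late is judged here by the bond order: the forming bond has come 22% of its way at the transition state (early under 40%, late over 60%), which makes it early; the place on the way, in per cent of the stretch, is a second measure.

Back to N4 and N7: at 50% of the stretch of the path in which the bonds change, the electronic energy at B3LYP-D3(BJ)/def2-SVP in the gas phase is 6.7 kcal/mol above the minimum at the reactant end of the path, with N4-N7 at 2.03 Å (bond order 0.50).

The point at 50% of that stretch is not the path's end: its energy stands 25.8 kcal/mol above the minimum at the product end of the path. Across the step the calculation finds a reaction energy of -19.1 kcal/mol at B3LYP-D3(BJ)/def2-SVP in the gas phase, in electronic energy, between the minima at the two ends of the path.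

Where on the stretch has N4-N7 reached its halfway mark? N4-N7 is half changed at 62% of the stretch of the path in which the bonds change.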